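The bonds that have to be made and broken carry their atom labels in this reaction: `C[C@H:6]1[C:9](=[O:7])[CH2:2][CH:8]=[C:3]1Br>>C/[CH:6]=[C:3](/Br)[CH:8]=[CH2:2].[C-:9]#[O+:7]`. As drawn, from left to right, this step is a cheletropic loss of carbon monoxide from a cyclic ketone to a diene. The starting material is a five-membered carbon ring, and going around it one meets C9, C2, C8, C3 and C6. C9 is the ketone carbon, double-bonded to O7, and its two ring neighbours are the methylene carbon C2 and the stereocentre C6. C6 bears a methyl group and one hydrogen and joins C9 to C3. C3 carries the bromine and is double-bonded to C8, which bears one hydrogen and links on to C2. Two bonds have to break, C6-C9 and C2-C9, and both of them are bonds of the ketone carbon. The drawing shows no bond between atoms that were apart in the ketone: every other change is a change of order between atoms already joined. C6-C3, a single bond in the ring, rises to a double bond. C8-C2 rises to a double bond as well, and C3-C8 drops to a single bond. C9-O7 rises from a double bond to the triple bond of carbon monoxide, and those two atoms leave as that molecule. What remains is an open chain with new double bonds at both ends: C2 is now a terminal methylene, C6 is now a double-bond carbon with its methyl group and one hydrogen, and the bromine on C3 stands across the C6-C3 double bond from that methyl group. Barriers from the reactant at its lowest located minimum, in electronic energy, in the gas phase, on geometries optimised at B3LYP-D3(BJ)/def2-SVP. +2.1 kcal/mol: by so much this step's barrier moves from M06-2X/def2-TZVP, 57.3 kcal/mol, to ωB97M-V/def2-TZVP, 59.4 kcal/mol. Eight of ten of the 378 steps of its class computed alike show a move between +2.0 kcal/mol and +2.7 kcal/mol, with a median of +2.4 kcal/mol: this step lies inside that span. What to allow for on a next step of this class computed alike: 0.4 kcal/mol around the barrier at M06-2X/def2-TZVP with the class's median added, as in eight of ten or more of these steps. This step's own sum, 59.7 kcal/mol, misses its barrier at ωB97M-V/def2-TZVP by 0.3 kcal/mol: within the allowance.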